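Which groups sit on or next to the reacting atoms? The reaction as drawn is `[H]/N=[C:2](\NN)[CH2:3][NH:5][CH:6]=O>>[NH:5]=[CH2:3].[H]/N=[C:2](\NN)[CH:6]=O`. In the open-chain reactant, C2 carries an imine nitrogen and a hydrazine group. C3 is a methylene carbon standing between C2 and N5. N5 is the amide nitrogen of a formyl group and carries one hydrogen, and the formyl carbon C6 carries one hydrogen and a double-bonded oxygen. A class here gathers steps in which the same bonds change; in this step a carbon-carbon bond forms, a carbon-carbon bond breaks, a carbon-nitrogen bond breaks and a carbon-nitrogen single bond becomes a double bond; its fellow members are steps that start from one molecule, from two public data sets, recomputed here. Membership goes by the changing bonds and by which of them share an atom, not by what else the molecule bears; the largest member has 10 non-hydrogen atoms.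

Which bonds change between these atoms? C2 and C6 are joined in the reactant only through C3 and N5. The new bond C2-C6 forms, while C3-C2 and N5-C6 break. C3-N5 rises to a double bond. At the saddle point the reacting atoms C2, C3, N5 and C6 form a ring of four atoms.

What is new in the products? One molecule has become two. C2 now bears the formyl carbon C6 directly, which gives a carbon-carbon bond between the imine carbon and the formyl group. The other product is methanimine, in which C3 is a methylene end double-bonded to N5.

Geometries from B3LYP-D3(BJ)/def2-SVP; on them electronic energies in the gas phase, barriers from the minimum at the reactant end of the path. This step's barrier is 93.3 kcal/mol at B3LYP-D3(BJ)/def2-SVP and 95.7 kcal/mol at ωB97M-V/def2-TZVP: it moves by +2.4 kcal/mol. In its class, 162 steps computed alike, the same change comes to +2.0 kcal/mol in the median and to between -2.4 kcal/mol and +4.5 kcal/mol in eight of ten: this step lies inside that span. A median move of +2.0 kcal/mol is less than the scatter around it: the allowance counts for more than the median; what carries over to a next step computed alike is the barrier at B3LYP-D3(BJ)/def2-SVP plus the class's median, with an allowance of 4.4 kcal/mol, as an estimate of the barrier at ωB97M-V/def2-TZVP: it held in eight of ten or more of these steps. Taken as it is, this step's barrier at B3LYP-D3(BJ)/def2-SVP misses the one at ωB97M-V/def2-TZVP by 2.4 kcal/mol; with the median added it reads 95.3 kcal/mol and misses by 0.4 kcal/mol: within the allowance. The 162 steps counted include this step.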